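Begin at the reactant end of the path, before any bond has started to change. You have two separate molecules there, and the whole step reads: `[CH:3]#[N+:6][O-:4].C[C:2](C)=[CH:9]Cl>>C[C:2]1(C)[CH:3]=[N:6][O:4][C@@H:9]1Cl`. The step drawn here, read from left to right, is a 1,3-dipolar cycloaddition of a nitrile oxide to an alkene.

Take the left side one molecule at a time. What is `[CH:3]#[N+:6][O-:4]`? It is the nitrile oxide, a chain of three heavy atoms: C3, N6 and O4. C3 carries one hydrogen and has a triple bond to N6. N6 carries the formal positive charge, and O4 carries the formal negative charge. That hydrogen is the one substituent on this molecule, so you have no further group to track on the nitrile oxide.

And `C[C:2](C)=[CH:9]Cl`? It is the alkene, and C2 and C9 share its double bond. C2 bears two methyl groups. C9 bears one chlorine atom and one hydrogen. So the two ends of the double bond differ as drawn, and so do the two ends of the nitrile oxide. Which end meets which? You read that off the product.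

Now look at `C[C:2]1(C)[CH:3]=[N:6][O:4][C@@H:9]1Cl`. Walk round its ring: C2, C3, N6, O4, C9, and back to C2. That makes one ring of five atoms. The two methyl groups remain on C2, the chlorine atom and its hydrogen remain on C9, and C3 keeps its hydrogen. The formal charges on N6 and O4 are gone from the drawing. C9 now has four different neighbours, namely chlorine, hydrogen, O4 and C2, and the product is drawn with a defined configuration at that carbon.

Which bonds form? Two of them. C3-C2 forms, joining the carbon end of the nitrile oxide to the alkene carbon with the two methyl groups. O4-C9 forms, joining the oxygen end to the alkene carbon with the chlorine atom.

What happens to the bonds already present? C2-C9 drops to a single bond. C3-N6 is drawn triple on the left and double on the right. Each of these atom pairs stays bonded, and the drawing shows no bond breaking in this step.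

At the saddle point, the reacting atoms form a ring of five atoms.

How far a bond has come means the share that it has made of its change in Wiberg bond order between the path's two ends; energies are electronic, at B3LYP-D3(BJ)/def2-SVP, in the gas phase, counted from the complex of the two partners. 19.6 kcal/mol up to the saddle point, -36.6 kcal/mol from end to end of the path. The saddle point has C3-C2 at 2.14 Å (bond order 0.33) and O4-C9 at 2.42 Å (bond order 0.21). 27%: so far, on the mean, the two forming bonds have come at the saddle point; over 1,461 steps of the class, computed alike, the median is 26%, and the middle eight tenths run from 21% to 31%: this step lies inside that span. Up to a reaction energy of -34.6 kcal/mol, their median, these steps make up the more downhill half, with saddle points at a median of 24%; the other half at 29%: in this class the bonds have come less far at the saddle points of the more downhill steps; this step is of the more downhill half. Three classes computed alike, in the order of their median reaction energies, each with that median and with the median of how far the bonds have come at its saddle points: this step's class, 1,461 steps: -34.6 kcal/mol, 26%; a transfer of two hydrogens from formic acid to an imine, drawn as one step, 37 steps: -17.3 kcal/mol, 50%; a loss of dihydrogen from a five-membered ring (a 1,4-elimination across the ring), 128 steps: +10.1 kcal/mol, 47%. A next step of this step's class has 5 points to allow for around the class's median: eight of ten or more of its steps keep within that; less far the more downhill that next step is. On the same geometries the more reliable ωB97M-V/def2-TZVP puts this step's reaction energy about 7 kcal/mol lower than B3LYP-D3(BJ)/def2-SVP does, which would make it about -44 kcal/mol. At ωB97M-V/def2-TZVP the median reaction energy for this step's class would be about -45 kcal/mol in place of -34.6 kcal/mol.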